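Faced with `CO[c:6]1[cH:9][cH:4]o[cH:3]1.C/[N:7]=[CH:2]/c1ccoc1>>CO[C:6]1=[CH:9][C@@H:4]2O[C@H:3]1[C@H:2](c1ccoc1)[N:7]2C`, the forecaster thought that the furan ring on the left would supply four atoms and that the carbon-nitrogen double bond of the imine would supply two. As drawn, from left to right, this step is a hetero-Diels-Alder reaction of a diene with a heterodienophile. Partner A is `CO[c:6]1[cH:9][cH:4]o[cH:3]1`, which bears C3, C4, C6 and C9, and partner B is `C/[N:7]=[CH:2]/c1ccoc1`, which bears C2 and N7. The drawing settles what must form: C3-C2 and C4-N7 close an oxygen-bridged bicycle, and the methoxy group stays on C6.

What has to be known first? The obvious question is where the two new bonds stand at the saddle point. The forecaster reasoned that the methoxy group on C6 would push electron density onto C3 and make it the most nucleophilic point of partner A. It reasoned that C2 would be the electrophilic end of the imine and that N7 would be the electron-rich end. From that pairing the forecaster expected a clearly uneven transition state, with C3-C2 well formed and C4-N7 still long.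

How high should the climb be? The forecaster argued that the furan ring would have to give up its stabilisation. It reasoned that the imine would bring a methyl group on nitrogen and no activating acceptor. It thought that the methoxy group would help only a little. And where on the path should the saddle point lie? The forecaster judged that the step would be close to thermoneutral or mildly exothermic, and that the transition state should sit roughly midway between the two ends.

Each of these claims needs a number. Is there one saddle point between the two sides at all? The path runs in one stage, and the transition state has a single imaginary frequency of 520i cm-1. The reacting atoms there form a ring of six atoms, and the shape is endo.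

Now the distances. The computed structure has a C3-C2 distance of 2.22 Å at the transition state. The forecast of 2.10 Å for C3-C2 is 0.12 Å shorter than the calculated value and counts as a hit. For the partner bond, the optimised geometry has a C4-N7 distance of 1.87 Å. The forecast of 2.55 Å for C4-N7 is 0.68 Å longer than the calculated value. How far do these contacts still have to travel? The new bonds settle at a C3-C2 distance of 1.58 Å at the product end of the path and a C4-N7 distance of 1.48 Å.

Distances alone leave the look of the transition state open, and bond orders are the next thing to ask for. By bond order is meant the Wiberg bond order in the IAO basis, by charge the IAO charge, at B3LYP-D3(BJ)/def2-SVP. The bond order of C3-C2 at the transition state, 0.40, is smaller than that of C4-N7, 0.54. Along the way C6-C9 rises to a double bond, while C3-C6, C9-C4 and C2-N7 each drop to a single bond. Partner A shows C6-C9 with a bond order of 1.49 at the transition state, C3-C6 with a bond order of 1.20 and C9-C4 with a bond order of 1.22. Partner B keeps C2-N7 with a bond order of 1.35. How far have the forming bonds come? C3-C2 has covered 43% of the way to its product bond order, and C4-N7 has covered 55% of the way to its product bond order. The forecast that C3-C2 would be ahead of C4-N7 does not hold. The two forming bonds have made 49% of their change in bond order on average. The blind forecast that the transition state would be central holds: this is a central transition state.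

What about the motion across the saddle point? Of the stretching of the two forming bonds in the imaginary mode, C3-C2 makes up 34%.

The energies come next, and a sceptic wants their footing stated: unless something else is named, an energy here is an electronic energy at ωB97M-V/def2-TZVP on geometries from B3LYP-D3(BJ)/def2-SVP in the gas phase and a barrier is counted from the separated molecules. Which pair of frontier orbitals lies closer? The gap from the HOMO of partner B to the LUMO of partner A at B3LYP-D3(BJ)/def2-SVP, 6.6 eV, is larger than the gap from the HOMO of partner A to the LUMO of partner B at B3LYP-D3(BJ)/def2-SVP, 4.8 eV. What does it take to bring the partners into shape? The electronic distortion energy of partner A at B3LYP-D3(BJ)/def2-SVP in the gas phase, 28.1 kcal/mol, is larger than that of partner B, 14.8 kcal/mol. Between the bent partners acts an electronic interaction energy of -21.4 kcal/mol between the two distorted partners at the transition state at B3LYP-D3(BJ)/def2-SVP in the gas phase. The whole step has a reaction energy that comes to -7.9 kcal/mol in electronic energy between the separate, relaxed molecules of the two sides at ωB97M-V/def2-TZVP//B3LYP-D3(BJ)/def2-SVP in the gas phase.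

That leaves the height of the saddle point. The calculation offers a 21.6 kcal/mol barrier in electronic energy above the separated molecules at B3LYP-D3(BJ)/def2-SVP in the gas phase. The energy to judge is a 24.9 kcal/mol barrier in electronic energy above the separated molecules at ωB97M-V/def2-TZVP//B3LYP-D3(BJ)/def2-SVP in the gas phase. The blind forecast of 27.0 kcal/mol for the barrier in electronic energy above the separated molecules at ωB97M-V/def2-TZVP//B3LYP-D3(BJ)/def2-SVP in the gas phase lies 2.1 kcal/mol over the calculated value.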